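Exam question: for the step `CN(C)C(=O)[C@@H:9]1[CH2:6][CH2:2][C:8]1=O>>CN(C)C(=O)[CH:9]=[C:8]=O.[CH2:6]=[CH2:2]`, where does the transition state lie, and do the two ring bonds that break change together or one after the other?

Answer: two bonds have to break, C9-C6 and C2-C8, and no atoms that stand apart in the reactant become bonded. What has to be made is multiple bonding between neighbours: C9-C8 rises to a double bond, and C6-C2 rises to a double bond. The reactant, `CN(C)C(=O)[C@@H:9]1[CH2:6][CH2:2][C:8]1=O`, is a four-membered ring ketone with a dimethylamide group on the ring. Its ring runs from C9 through C6 and C2 to C8 and back to C9. C8 carries the ketone oxygen, C9 carries the dimethylamide group and one hydrogen, and C6 and C2 are methylene carbons.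

Cutting C9-C6 and C2-C8 divides these ring atoms into two pairs. C9 and C8 stay bonded and leave as `CN(C)C(=O)[CH:9]=[C:8]=O`, with the oxygen still on C8 and the dimethylamide group still on C9. In this fragment C8 stands between two double bonds, one to C9 and one to the oxygen. C6 and C2 stay bonded and leave as `[CH2:6]=[CH2:2]`, which consists of these two carbons and their four hydrogens. In the drawing every hydrogen stays on its carbon: C9 holds one on both sides of the arrow, and C6 and C2 hold two each. The dimethylamide group is drawn unchanged on both sides, and so is the carbon-oxygen double bond on C8. C9 is a stereocentre in the reactant and carries no stereo mark in its fragment. Neither fragment bears a formal charge.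

The step drawn here, read from left to right, is a [2+2] cycloreversion of a cyclobutanone to a ketene and an alkene.

By bond order is meant the Wiberg bond order in the IAO basis. Three things are open. How high is the saddle point that separates the reactant from the two fragments? Where on the path does it stand? And does one of the two ring bonds go ahead of the other, and if so, which? What follows is electronic energy at B3LYP-D3(BJ)/def2-SVP in the gas phase wherever nothing else is named, with each barrier counted from the minimum at the reactant end of the path.

Take a point on the climb, where the things to look at are the distance from C9 to C6 and the distance from C2 to C8, each with its bond order. 25% into the stretch of the path in which the bonds change, the electronic energy at B3LYP-D3(BJ)/def2-SVP in the gas phase stands at 42.2 kcal/mol above the minimum at the reactant end of the path; C9-C6 is 2.17 Å long (bond order 0.68), C2-C8 is 1.53 Å long (0.92).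

The next place to look at is the top of the climb, the saddle point itself. Where does it come? The transition state comes at 49% of the stretch of the path in which the bonds change, and judged by how far the bond changes have come, the transition state is central. How high is it? The climb to it comes out as a barrier of 50.8 kcal/mol in electronic energy above the minimum at the reactant end of the path at B3LYP-D3(BJ)/def2-SVP in the gas phase. Beside that barrier stands a barrier of 56.3 kcal/mol in electronic energy above the minimum at the reactant end of the path at ωB97M-V/def2-TZVP//B3LYP-D3(BJ)/def2-SVP in the gas phase.

Now the two ring bonds, taken one against the other. Which of them goes ahead? Along the path the bonds change in one stage. Along the path C2-C8 lags behind C9-C6. In figures, C9-C6 is half changed at 39% of the stretch of the path in which the bonds change, and C2-C8 is half changed at 62% of that stretch.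

Beyond the saddle point, the same two distances and bond orders are the things to look at once more, at the close of the stretch in which the bonds change. 100% into the stretch of the path in which the bonds change, the electronic energy at B3LYP-D3(BJ)/def2-SVP in the gas phase stands at 35.1 kcal/mol above the minimum at the reactant end of the path; C9-C6 is 3.02 Å long (bond order 0.01), C2-C8 is 2.45 Å long (0.09). The point at 100% of that stretch is not the path's end: its energy stands 10.8 kcal/mol above the minimum at the product end of the path. The step has a reaction energy of 24.3 kcal/mol in electronic energy between the minima at the two ends of the path at B3LYP-D3(BJ)/def2-SVP in the gas phase.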